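`CC(=O)OCC[C@H](C)[C:3](CC/C(=C/Cl)C(Cl)Cl)=[O:4].[RuH2:1]<-1<-2(<-[C-]#[O+])<-[P](C)(CC[NH:5]2CC[P]1(C)C)C`

The organic partner is a ketone, its C3 bonded to O4, and it rests beside the ruthenium complex as a separate molecule in the drawing. One chain on C3 is branched and ends in an acetate ester, and the other ends in a chlorinated alkene. What does hydride H1 on Ru1 do to it? Here is the step: `CC(=O)OCC[C@H](C)[C:3](CC/C(=C/Cl)C(Cl)Cl)=[O:4].[RuH2:1]<-1<-2(<-[C-]#[O+])<-[P](C)(CC[NH:5]2CC[P]1(C)C)C>>CC(=O)OCC[C@H](C)[C@H:3](CC/C(=C/Cl)C(Cl)Cl)[O-:4].[RuH+:1]<-1<-2(<-[P](CC[NH:5]2CC[P]1(C)C)(C)C)<-[C-]#[O+]`

The change drawn is a hydride transfer from ruthenium to a carbonyl carbon, which gives an ion pair. As the drawing has it, C3-H1 forms, and Ru1-H1 breaks. At the start the two drawn molecules form one complex. The source of the structures and energies is OrbMol v2, a neural network potential. The ligands on Ru1 at the start include carbon monoxide and an amine pincer with two dimethylphosphino arms. Ru1 also holds a second hydride, and N5 carries H5.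

The forecaster was given the structures, the type of step, the method and a remark on the start, but no number. The forecaster reasoned that H1 stood opposite another strongly donating hydride, and it judged that this mutual push left H1 unusually electron-rich and easy to release. It expected the two phosphine arms, with their small methyl groups, to add electron density and leave the approach open, while carbon monoxide withdrew some density yet stabilised the cationic fragment left behind. It judged C3 an ordinary ketone carbon, less electrophilic than an aldehyde and mildly hindered, with slight inductive help from the distant chlorines. It reasoned that H5 would hydrogen-bond to O4 as charge built, which strongly lowered the cost of separating charge, and it settled on a modest barrier after allowing for some loss of initial contact. For the end, it weighed costly charge separation in the gas phase against O4 held tightly by H5 and attracted to the metal, along with a carbon-oxygen double bond traded for a carbon-hydrogen bond, and it committed to a slightly uphill result. It placed the saddle point fairly early to central, given the low barrier and near-balanced energy, with C3-H1 still long and Ru1-H1 stretched only modestly.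

Here is what the calculation found. The remaining steps of the cycle were left out. Read the moving hydrogen first. C3-H1 stands at 1.61 Å at the transition state, and Ru1-H1 is 1.77 Å in the transition state. The angle Ru1-H1-C3 is 138° at the saddle. Next read the carbonyl and the amine. O4-C3 is 1.25 Å at the saddle point. At the transition state O4···H5 stands at 2.03 Å, and N5-H5 stands at 1.03 Å at the saddle. Turn then to the metal. Ru1-N5 reads 2.20 Å at the saddle point. Now set the forecast beside these lengths. The forecast of 1.55 Å for C3-H1 in the transition structure ended up 0.06 Å too short. On Ru1-H1 in the transition structure the forecaster offered 1.86 Å, which is 0.09 Å too long. No bond lengths are given for the start and the end, as too few were checked. Now to the end of the step. The step ends at an ion pair, in which O4 is held by H5 on N5. Though it is not drawn, at the end H1 is still held by Ru1 as well.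

Last come the energies. OrbMol v2 approximates ωB97M-V/def2-TZVPD; a small network trained at that level on similar steps corrected the electronic energies. Zero-point energy is left out of the electronic energies, while a hydrogen moves in this step. The scale is gas-phase electronic energy, from the starting form. The step passes over an 8.8 kcal/mol barrier. The start is one located arrangement of the partners, in one conformer, which need not be the lowest. The step ends 6.0 kcal/mol above its start. The end then has 2.8 kcal/mol for the reverse step. One barrier of the step, forward or back, lies near the error of the method. For the barrier the forecast came to 9.0 kcal/mol, 0.2 kcal/mol too high. The guess for end minus start, 3.0 kcal/mol, lay 3.0 kcal/mol too low.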